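Look at the groups on the reacting atoms in this reaction as drawn: `COC(=O)[C:3](/[CH:1]=[N:4]/C1OCCO1)=[N+:2]=[N-:9]>>COC(=O)[c:3]1[cH:1][n:4](C2OCCO2)[n:9][n:2]1`. The step drawn here, read from left to right, is a ring closure of an alpha-diazoimine to a 1,2,3-triazole.

What sits on C3? It carries the methyl ester group, the diazo unit attached through N2, and C1. The diazo unit is a chain of two nitrogens, with a formal positive charge on N2 and a formal negative charge on the terminal atom N9. What about C1? It bears one hydrogen and a double bond to N4, and these two atoms make up the imine. And N4? Its other neighbour is a carbon of a dioxolane ring, a five-membered ring of three carbons and two oxygens. That carbon stands between the two oxygens and bears one hydrogen. Now trace the chain of reacting atoms: N9, N2, C3, C1, N4. You can see that N9 and N4 are its two ends.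

Which bonds change? One new bond forms, N4-N9, and it closes a five-membered ring from those five atoms. Along the chain, C1-C3 gains double-bond character, and N4-C1 and C3-N2 each drop to a single bond. N2 and N9 stay bonded to each other, and N9 takes N4 as its second neighbour. What is new in the product? You now have the triazole ring, and the two formal charges are gone. The ester group stays on C3, the hydrogen on C1, and the dioxolane ring on N4, which is now a ring nitrogen.

On geometries from B3LYP-D3(BJ)/def2-SVP throughout: electronic energies in the gas phase, with barriers from the reactant at its lowest located minimum. This step's barrier is 7.9 kcal/mol at B3LYP-D3(BJ)/def2-SVP and 10.2 kcal/mol at ωB97M-V/def2-TZVP: it moves by +2.3 kcal/mol. The 71 steps of its class computed alike show +1.9 kcal/mol in the median for that change, eight of ten between +0.5 kcal/mol and +2.7 kcal/mol: this step lies inside that span. The barrier at B3LYP-D3(BJ)/def2-SVP with the class's median added came within 1.4 kcal/mol of the barrier at ωB97M-V/def2-TZVP in eight of ten or more of these steps: allow for as much on a next step of the class. For this step the sum is 9.8 kcal/mol and the barrier at ωB97M-V/def2-TZVP 10.2 kcal/mol: 0.4 kcal/mol apart, within the allowance; taken as it is, the barrier at B3LYP-D3(BJ)/def2-SVP misses that at ωB97M-V/def2-TZVP by 2.3 kcal/mol; this step is one of the 71 steps counted.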